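How high is the barrier of the step `COC(OC)[C:8]1=[CH:3][C:2](=O)[C@H:6]1F>>COC(OC)/[C:8]([CH:3]=[C:2]=O)=[CH:6]/F`, and which numbers can stand for it?

The reactant holds a four-membered ring. Within it, C2 is the carbonyl carbon, C3 carries one hydrogen, C6 carries one hydrogen and the fluorine, and C8 bears the dimethoxymethyl group. The bond C2-C6 breaks, C2-C3 rises to a double bond, C8-C6 rises to a double bond, and C3-C8 drops to a single bond. As drawn, from left to right, this step is an electrocyclic ring opening of a cyclobutenone to a vinylketene.

The forecaster inferred from the product that the fluorine had to rotate inward toward the developing ketene. The forecaster argued that this sense of rotation would push the lone pairs of the fluorine into the region of the breaking bond. That repulsion should raise the barrier above that of the unsubstituted parent. The forecaster assumed that opening the ring would roughly balance the cost of the cumulated ketene. A fluorine cis to the ketene arm should add a small destabilization, and the product should lie above the reactant.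

Energies are given in electronic energy at ωB97M-V/def2-TZVP//B3LYP-D3(BJ)/def2-SVP in the gas phase, unless something else is named, and a barrier is counted from the reactant at its lowest located minimum. The calculation arrives at a barrier in electronic energy above the reactant at its lowest located minimum at ωB97M-V/def2-TZVP//B3LYP-D3(BJ)/def2-SVP in the gas phase that comes to 36.9 kcal/mol. The blind forecast of 36.0 kcal/mol for the barrier in electronic energy above the reactant at its lowest located minimum at ωB97M-V/def2-TZVP//B3LYP-D3(BJ)/def2-SVP in the gas phase lies 0.9 kcal/mol under the calculated value and counts as a hit.

A second starting point enters with a barrier in electronic energy above the minimum at the reactant end of the path at ωB97M-V/def2-TZVP//B3LYP-D3(BJ)/def2-SVP in the gas phase that comes to 36.9 kcal/mol.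

The level of theory is the next variable, and on the geometries optimised at B3LYP-D3(BJ)/def2-SVP, the saddle point's and those of the minima on both sides, the barrier in electronic energy above the reactant at its lowest located minimum in the gas phase comes to 33.2 kcal/mol at B3LYP-D3(BJ)/def2-SVP, 34.7 kcal/mol at B3LYP/6-31G(d), 32.8 kcal/mol at B3LYP-D3(BJ)/def2-TZVP, 37.7 kcal/mol at ωB97X-D/def2-TZVP and 36.9 kcal/mol at ωB97M-V/def2-TZVP. Taken one at a time, set against B3LYP-D3(BJ)/def2-SVP, B3LYP/6-31G(d)//B3LYP-D3(BJ)/def2-SVP raises the barrier, counted from the reactant at its lowest located minimum, by 1.5 kcal/mol, both in electronic energy in the gas phase. Next, set against B3LYP-D3(BJ)/def2-SVP, B3LYP-D3(BJ)/def2-TZVP//B3LYP-D3(BJ)/def2-SVP moves the barrier, counted from the reactant at its lowest located minimum, by 0.5 kcal/mol, which counts as about the same, both in electronic energy in the gas phase. Finally for the levels, set against B3LYP-D3(BJ)/def2-SVP, ωB97X-D/def2-TZVP//B3LYP-D3(BJ)/def2-SVP raises the barrier, counted from the reactant at its lowest located minimum, by 4.5 kcal/mol, both in electronic energy in the gas phase.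

The continuum solvent models come last. Going from the gas phase to a conductor-like polarizable continuum model of acetonitrile at B3LYP-D3(BJ)/def2-SVP, in electronic energy, raises the barrier, counted from the reactant at its lowest located minimum, by 1.5 kcal/mol. Next, going from the gas phase to the SMD (solvation model based on density) continuum model of acetonitrile at B3LYP-D3(BJ)/def2-SVP, in electronic energy, raises the barrier, counted from the reactant at its lowest located minimum, by 2.1 kcal/mol. Then, going from the gas phase to a conductor-like polarizable continuum model of toluene at B3LYP-D3(BJ)/def2-SVP, in electronic energy, moves the barrier, counted from the reactant at its lowest located minimum, by 0.8 kcal/mol, which counts as about the same. Last, going from the gas phase to the SMD (solvation model based on density) continuum model of toluene at B3LYP-D3(BJ)/def2-SVP, in electronic energy, raises the barrier, counted from the reactant at its lowest located minimum, by 1.5 kcal/mol.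

Where the step leads is the remaining question. The path closes with a reaction energy in electronic energy between the minima at the two ends of the path at ωB97M-V/def2-TZVP//B3LYP-D3(BJ)/def2-SVP in the gas phase that comes to -5.2 kcal/mol. The same step shows a reaction energy in electronic energy between the separate, relaxed molecules of the two sides at ωB97M-V/def2-TZVP//B3LYP-D3(BJ)/def2-SVP in the gas phase that comes to -5.2 kcal/mol. It also shows a reaction energy in electronic energy between the minima at the two ends of the path at B3LYP-D3(BJ)/def2-SVP in the gas phase that comes to -9.2 kcal/mol. The blind forecast of 5.0 kcal/mol for the reaction energy in electronic energy between the separate, relaxed molecules of the two sides at ωB97M-V/def2-TZVP//B3LYP-D3(BJ)/def2-SVP in the gas phase lies 10.2 kcal/mol over the calculated value.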